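`COC(=O)C[N+:7](=[CH2:4])[O-:9].COC[C:3]#[N:2]>>COC[C:3]1=[N:2][CH2:4][N:7](CC(=O)OC)[O:9]1`

`COC(=O)C[N+:7](=[CH2:4])[O-:9].c1coc([C:3]#[N:2])n1>>COC(=O)C[N:7]1[CH2:4][N:2]=[C:3](c2ncco2)[O:9]1`

The two reactions drawn here belong to one class: read from left to right, each is a 1,3-dipolar cycloaddition of a nitrone to a cyano group.

One change separates the structures: the group on C3 of the cyano partner. The methoxymethyl member carries a methoxymethyl group there, joined to C3 through its methylene carbon, then the ether oxygen and a methyl. The oxazol-2-yl member carries an oxazol-2-yl group there, a five-membered ring with one oxygen and one nitrogen, joined to C3 through the ring carbon that stands between those two heteroatoms.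

The rest is common to both members. The other partner is a nitrone: C4 is a methylene end, double-bonded to the positively charged N7, and N7 also holds the negatively charged O9 and a methylene carrying a methyl ester. In each cyano partner, C3 is triple-bonded to N2. Two bonds form: C4-N2 and O9-C3. C4-N7 drops to a single bond, N2-C3 drops to a double bond, and no pair of bonded atoms comes apart. The changed group sits directly on C3, a reacting atom that gains the new bond to O9.

Each product is a neutral five-membered ring, running O9, C3, N2, C4, N7 and back to O9, with a double bond between C3 and N2. The ester side chain stays on N7, and the changed group stays on C3, outside the ring.

A barrier means, for both members, the height above the separated molecules; every barrier below is computed at B3LYP-D3(BJ)/def2-SVP in the gas phase; gaps of 1.0 kcal/mol or less are left uncalled; both kinds of energy rest on the geometries computed at B3LYP-D3(BJ)/def2-SVP, and the harmonic frequencies are computed there too; the zero-point-corrected energy is the electronic energy plus the zero-point energy of the harmonic vibrations.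

In electronic energy the calculation gives 3.3 kcal/mol for the methoxymethyl member and 4.5 kcal/mol for the oxazol-2-yl member; the methoxymethyl member's is the lower by 1.2 kcal/mol.

In the zero-point-corrected energy the barrier is 5.1 kcal/mol for the methoxymethyl member and 6.1 kcal/mol for the oxazol-2-yl member, a gap of 1.0 kcal/mol: too close to call.

The change from electronic energy to the zero-point-corrected energy moves the methoxymethyl member's barrier by +1.8 kcal/mol and the oxazol-2-yl member's by +1.6 kcal/mol: the gap (the oxazol-2-yl member's barrier less the methoxymethyl member's) goes from +1.2 kcal/mol to +1.0 kcal/mol and so moves by 0.2 kcal/mol.

Among 36 counted pairs that 31 reactions of the class form, 1.5 kcal/mol is the median size of a barrier's move and 0.2 kcal/mol that of a gap's; eight of ten gaps move by 0.3 kcal/mol or less; where the gap is called in electronic energy, in 26 pairs, the order holds in the zero-point-corrected energy in 25, turns in none and is too close to call in 1; the count holds this pair too.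

Where a further pair of the class comes in, take the gap in electronic energy as the estimate of the gap in the zero-point-corrected energy, usually to within 0.3 kcal/mol; a barrier by itself moves by 1.5 kcal/mol in the median, at least twice as far as a gap (0.2 kcal/mol); these numbers are on the change of the kind of energy alone, not on how true the harmonic treatment is.

With 0.2 kcal/mol, the move of this pair's gap lies within the 0.3 kcal/mol that eight of ten keep; the pair's order, called in electronic energy, comes too close to call in the zero-point-corrected energy.

How often such an estimate holds was counted on some computed cases of the class; for further cases it may hold less often.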